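The forecaster judged both molecules to be poor in electrons on first sight of them. The step looks like this: `C[N+:7](=[CH2:6])[N-:8]C(=O)C(F)(F)F.COC(=O)[CH:2]=[CH2:3]>>COC(=O)[C@H:2]1[N:8](C(=O)C(F)(F)F)[N:7](C)[CH2:6][CH2:3]1`. As drawn, from left to right, this step is a 1,3-dipolar cycloaddition of an azomethine imine to an alkene. Partner A is `[CH2:6]=[N+:7](C)[N-:8]C(=O)C(F)(F)F`, which bears C6, N7 and N8, and partner B is `[CH2:3]=[CH:2]C(=O)OC`, which bears C2 and C3.

Start with what the drawing says. In partner A, N7 carries a methyl group and the formal positive charge, and it is double-bonded to the methylene carbon C6. N8 carries the formal negative charge and the trifluoroacetyl group. Partner B is an alkene: C3 is its bare methylene end, and C2 carries the ester group. Two bonds form, C6-C3 and N8-C2. C6-N7 drops to a single bond, and C3-C2 drops to a single bond. The drawn product holds a five-membered ring with both nitrogens side by side in it.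

The forecaster reasoned that the trifluoroacetyl group would pull electrons away from N8 and lower the highest occupied orbital of partner A. It reasoned that the ester would lower the lowest empty orbital of partner B. The forecaster expected a mediocre orbital match from this, and it expected the barrier to pay for that match. On the two new bonds, the forecaster expected C6-C3 to form ahead, since C6 should be the most nucleophilic carbon of partner A and C3 should be the most electrophilic end of the alkene. The forecaster thought N8-C2 would lag, since an acylated N8 should be a weaker nucleophile and C2 should be encumbered by the ester. The forecaster pictured one bond advanced and the other loosely engaged. The forecaster assumed a moderately exergonic ring closure as well, and it concluded that the transition state would be central.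

Now to the calculation. The level is ωB97M-V/def2-TZVP//B3LYP-D3(BJ)/def2-SVP in the gas phase, the energies are given in free energy (harmonic, 1 atm) and a barrier is counted from the complex of the two partners, unless something else is named. The path runs in one stage. The height of the climb comes next for anyone planning to run this step. The calculation gives an 18.1 kcal/mol barrier at ωB97M-V/def2-TZVP//B3LYP-D3(BJ)/def2-SVP in the gas phase, in free energy (harmonic, 1 atm), above the complex of the two partners. The blind forecast of 20.5 kcal/mol for the barrier in free energy (harmonic, 1 atm) above the complex of the two partners at ωB97M-V/def2-TZVP//B3LYP-D3(BJ)/def2-SVP in the gas phase lies 2.4 kcal/mol over the calculated value. Across the whole step the computed path delivers a reaction energy of -26.4 kcal/mol at ωB97M-V/def2-TZVP//B3LYP-D3(BJ)/def2-SVP in the gas phase, in free energy (harmonic, 1 atm), between the minima at the two ends of the path.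

Then comes the question of what the two molecules pay on the way up. On the price of bending each molecule into its saddle-point shape, the electronic distortion energy of partner B at B3LYP-D3(BJ)/def2-SVP in the gas phase, 8.7 kcal/mol, is smaller than that of partner A, 15.5 kcal/mol. The two bent partners meet with an electronic interaction energy of -26.6 kcal/mol between the two distorted partners at the transition state at B3LYP-D3(BJ)/def2-SVP in the gas phase. Which pairing of filled and empty orbitals is the closer one? The gap from the HOMO of partner A to the LUMO of partner B at B3LYP-D3(BJ)/def2-SVP, 5.6 eV, is larger than the gap from the HOMO of partner B to the LUMO of partner A at B3LYP-D3(BJ)/def2-SVP, 5.3 eV.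

Now the geometry at the top of the climb, one new bond at a time. The optimised structure has C6-C3 at 2.00 Å at the transition state. The forecast of 2.15 Å for C6-C3 is 0.15 Å longer than the calculated value and counts as a hit. On the nitrogen side the saddle point shows N8-C2 at 2.54 Å. The forecast of 2.55 Å for N8-C2 is 0.01 Å longer than the calculated value and counts as a hit. For scale, the finished ring carries C6-C3 at 1.54 Å at the product end of the path and N8-C2 at 1.47 Å. The motion across the top has a single imaginary frequency of 448i cm-1, and of the stretching of the two forming bonds in the imaginary mode, C6-C3 makes up 92%.

Lengths are one measure, and electrons are another. Bond orders are Wiberg bond orders in the IAO basis and charges are IAO charges, at B3LYP-D3(BJ)/def2-SVP. Does any charge pass between the two molecules on the way to the top? Partner A has given up 0.03 e of charge at the transition state, and partner B has taken up 0.03 e of charge at the transition state. How far have the two forming bonds come at the saddle point? The computed structure carries a C6-C3 bond order of 0.49 at the transition state and an N8-C2 bond order of 0.17. The two forming bonds have made 33% of their change in bond order on average. The blind forecast that the transition state would be central does not hold: this is an early transition state.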